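`FC(F)(F)O/[CH:7]=[CH:3]/COC/[CH:8]=[CH:1]/[CH:6]=[CH2:9]`

Two new bonds have to be made, C9-C7 and C8-C3, while C7-C3, C1-C8 and C9-C6 each drops to a single bond, across this reaction: `FC(F)(F)O/[CH:7]=[CH:3]/COC/[CH:8]=[CH:1]/[CH:6]=[CH2:9]>>FC(F)(F)O[C@H:7]1[CH2:9][CH:6]=[CH:1][C@H:8]2COC[C@@H:3]21`.

The step drawn here, read from left to right, is an intramolecular Diels-Alder reaction.

On the left stands one open-chain molecule, an ether with an unsaturated arm on each side of its oxygen. One arm ends in a diene, the four carbons C8, C1, C6 and C9, with C9 as its methylene end. The other arm ends in an alkene, C3 and C7, and C7 carries a trifluoromethoxy group. The ether's two methylene groups stand on C3 and on C8, so the two carbons joined by the new bond C8-C3 are already linked through a chain of carbon, oxygen and carbon. The other new bond, C9-C7, ties the methylene end of the diene to the carbon bearing the trifluoromethoxy group. C6-C1, single in the open chain, rises to a double bond.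

On the right stands again one molecule, a bicycle: a six-membered all-carbon ring with one double bond, fused to a five-membered ring that holds the ether oxygen. The two rings share the new bond C8-C3. The drawn product has three stereocentres, C7, C8 and C3, each with one hydrogen.

Geometries, harmonic frequencies and energies are all computed at B3LYP-D3(BJ)/def2-SVP in the gas phase; the class is one in which one molecule becomes another; both reaction energies are differences between the reactant and the product, each at its lowest located minimum, product side less reactant side; free energies are for ideal gases at 298.15 K, each species at 1 atm. The correction of this step is +7.8 kcal/mol: its reaction energy is -34.4 kcal/mol in electronic energy and -26.6 kcal/mol in free energy. Of this correction +2.5 kcal/mol is zero-point energy and thermal enthalpy and +5.3 kcal/mol the entropy term. Over all 14,077 computed steps in which one molecule becomes another, whatever their class, none larger than 26 non-hydrogen atoms, the median correction is 0.0 kcal/mol, four in five from -1.7 kcal/mol to +2.8 kcal/mol; so a step of no known class is estimated by its electronic reaction energy unchanged, with 2.8 kcal/mol as the margin. Within the class, over 360 counted steps, the correction has its median at +7.5 kcal/mol; +6.3 kcal/mol to +9.1 kcal/mol holds four of five; the step told here stands inside that range. The class's rule gives a further step's reaction energy in free energy as its electronic reaction energy plus 7.5 kcal/mol, give or take 1.6 kcal/mol, that range's farthest reach from its median; both margins are on the correction between the two kinds of energy, neither on the level's own error. Worked on this step, the rule by the count of molecules keeps -34.4 kcal/mol; computed: -26.6 kcal/mol; 7.8 kcal/mol apart, outside the count's margin of 2.8 kcal/mol. With the class's median instead, -34.4 kcal/mol plus 7.5 kcal/mol makes -26.9 kcal/mol, 0.3 kcal/mol away from the computed -26.6 kcal/mol, inside the class's margin of 1.6 kcal/mol; the nearer estimate is the class's.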